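The nitrone `C1CC1[N+:1](=[CH2:3])[O-:9]` carries a cyclopropyl group on N1 and two hydrogens on C3, a methylene end; O9 bears the formal negative charge and N1 the formal positive one. The alkyne `Fc1ccc([C:4]#[CH:7])cc1` has two different ends: C4 holds the fluorophenyl ring and C7 holds a hydrogen. The triple bond can meet the nitrone in two ways. On the path named substituted carbon at oxygen, `C1CC1[N+:1](=[CH2:3])[O-:9].Fc1ccc([C:4]#[CH:7])cc1>>Fc1ccc([C:4]2=[CH:7][CH2:3][N:1](C3CC3)[O:9]2)cc1`, C3-C7 and O9-C4 form, and the ring of `Fc1ccc([C:4]2=[CH:7][CH2:3][N:1](C3CC3)[O:9]2)cc1` places the aryl-bearing C4 next to O9. On the path named substituted carbon at carbon, `C1CC1[N+:1](=[CH2:3])[O-:9].Fc1ccc([C:4]#[CH:7])cc1>>Fc1ccc([C:4]2=[CH:7][O:9][N:1](C3CC3)[CH2:3]2)cc1`, C3-C4 and O9-C7 form, and the ring of `Fc1ccc([C:4]2=[CH:7][O:9][N:1](C3CC3)[CH2:3]2)cc1` places C4 next to C3. On either path C3-N1 drops to a single bond, and the triple bond between C4 and C7 becomes a double bond. Each product is a ring of five atoms: C3, N1, O9, C4 and C7.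

The forecaster mistakenly reasoned that the nitrone's highest occupied orbital would have its largest coefficient on C3, though in a nitrone that orbital is largest on the oxygen. It reasoned that the alkyne's lowest unoccupied orbital would have its largest coefficient on C7, since the aryl group conjugated with the triple bond should diminish the coefficient on C4. From its mistaken premise about the nitrone, the forecaster expected that matching large with large would join C3 to C7 and O9 to C4. The aryl ring would also stabilize the partial positive character developing on C4 as oxygen approached. The forecaster expected that the substituted carbon at carbon path would lie clearly above the other, with what it took to be a worse orbital match. It guessed a size for that gap. Unless something else is named, barriers are counted from the separated molecules and given in electronic energy, in the gas phase, at ωB97M-V/def2-TZVP//B3LYP-D3(BJ)/def2-SVP. The blind forecast that the substituted carbon at oxygen path would have the lower barrier holds: the barrier in electronic energy above the separated molecules at ωB97M-V/def2-TZVP//B3LYP-D3(BJ)/def2-SVP in the gas phase on the substituted carbon at oxygen path, 12.8 kcal/mol, is lower than that on the substituted carbon at carbon path, 15.1 kcal/mol. As to the size of the gap, the blind forecast of 3.5 kcal/mol for the gap by which the substituted carbon at oxygen path would lie below the other, both barriers taken in electronic energy above the separated molecules at ωB97M-V/def2-TZVP//B3LYP-D3(BJ)/def2-SVP in the gas phase, came out 1.2 kcal/mol too large, which counts as a hit.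

The transition states come next, one path at a time. Bond orders are Wiberg bond orders in the IAO basis, at B3LYP-D3(BJ)/def2-SVP. In both transition states the reacting atoms form a ring of five atoms. On the substituted carbon at oxygen path the bonds to watch are C3-C7 and O9-C4. Here, C3-C7 stands at 39% of its change in bond order at the transition state of the substituted carbon at oxygen path, and O9-C4 stands at 22% of its change in bond order. At the transition state of the substituted carbon at oxygen path, O9-C4 is less advanced than C3-C7. For the pair, on average the two forming bonds stand at 31% of their change in bond order at the transition state of the substituted carbon at oxygen path, and the calculation assigns this saddle point a synchronicity of 0.73 at the transition state of the substituted carbon at oxygen path. The same questions go to the substituted carbon at carbon path, whose forming bonds are C3-C4 and O9-C7. There, C3-C4 stands at 34% of its change in bond order at the transition state of the substituted carbon at carbon path, and O9-C7 stands at 31% of its change in bond order. C3-C4 and O9-C7 are about equally far along at the transition state of the substituted carbon at carbon path. For this pair, on average the two forming bonds stand at 32% of their change in bond order at the transition state of the substituted carbon at carbon path, and the saddle point shows a synchronicity of 0.97 at the transition state of the substituted carbon at carbon path.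

Now the two transition states side by side. The mean share of their change in bond order that the two forming bonds have made at the transition state of the substituted carbon at carbon path, 32%, and that at the transition state of the substituted carbon at oxygen path, 31%, are about the same. The balance between the forming bonds is the next comparison: the synchronicity at the transition state of the substituted carbon at carbon path, 0.97, is larger than that at the transition state of the substituted carbon at oxygen path, 0.73. The position of the saddle points along the reaction coordinate is a further question, and the transition state is early in both paths.

With these structures in hand, the energies return. For the fork as a whole, the substituted carbon at oxygen path is favoured over the substituted carbon at carbon path, of the paths computed. As for the margin, the barrier in electronic energy above the separated molecules at ωB97M-V/def2-TZVP//B3LYP-D3(BJ)/def2-SVP in the gas phase of the substituted carbon at oxygen path lies 2.3 kcal/mol below that of the substituted carbon at carbon path. On the product side, the reaction energy in electronic energy between the separate, relaxed molecules of the two sides at ωB97M-V/def2-TZVP//B3LYP-D3(BJ)/def2-SVP in the gas phase on the substituted carbon at carbon path, -50.3 kcal/mol, is higher than that on the substituted carbon at oxygen path, -52.4 kcal/mol. Beside these numbers, the barrier in electronic energy above the separated molecules at B3LYP-D3(BJ)/def2-SVP in the gas phase on the substituted carbon at oxygen path, 7.3 kcal/mol, is lower than that on the substituted carbon at carbon path, 10.6 kcal/mol.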